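Study notes: one saddle point, several barriers. The step as drawn: `CC(C)C[C:3]([C-:2](C#N)[N+:9](C)=[CH2:5])=[O:6]>>CC(C)C[C:3]1=[C:2](C#N)[N:9](C)[CH2:5][O:6]1`. C2 carries the cyano group and a formal negative charge. Its neighbours are the carbonyl carbon C3, which also holds the branched alkyl chain, and N9, which has a formal positive charge and a methyl group. N9 is double-bonded to the methylene end C5, and O6 is the carbonyl oxygen on C3. The new bond C5-O6 forms. C2-C3 rises to a double bond, N9-C5 drops to a single bond, and C3-O6 drops to a single bond. The drawn product has a five-membered ring. The cyano group stays on C2, and the methyl group stays on N9.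

As drawn, from left to right, this step is a ring closure of an acyl azomethine ylide to a 4-oxazoline.

Open points for me: how high is the barrier of this step, how far does that number move from one kind of energy to the next, and what do other levels give on the same structures?

Energies are given in electronic energy at ωB97M-V/def2-TZVP//B3LYP-D3(BJ)/def2-SVP in the gas phase, unless something else is named, and a barrier is counted from the reactant at its lowest located minimum. The base number for this step is a barrier of 7.3 kcal/mol in electronic energy above the reactant at its lowest located minimum at ωB97M-V/def2-TZVP//B3LYP-D3(BJ)/def2-SVP in the gas phase.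

Now the kinds of energy, one at a time, starting from that bare value. With the zero-point term included, the step shows a barrier of 7.0 kcal/mol in electronic energy with zero-point energy above the reactant at its lowest located minimum at ωB97M-V/def2-TZVP//B3LYP-D3(BJ)/def2-SVP in the gas phase. Going from electronic energy to electronic energy with zero-point energy at B3LYP-D3(BJ)/def2-SVP in the gas phase moves the barrier, counted from the reactant at its lowest located minimum, by 0.3 kcal/mol, which counts as about the same. Enthalpy is the next kind, with a barrier of 6.6 kcal/mol in enthalpy above the reactant at its lowest located minimum at ωB97M-V/def2-TZVP//B3LYP-D3(BJ)/def2-SVP in the gas phase. Going from electronic energy to enthalpy at B3LYP-D3(BJ)/def2-SVP in the gas phase moves the barrier, counted from the reactant at its lowest located minimum, by 0.7 kcal/mol, which counts as about the same. Free energy comes after it, and the harmonic treatment gives a barrier of 7.5 kcal/mol in free energy (harmonic, 1 atm) above the reactant at its lowest located minimum at ωB97M-V/def2-TZVP//B3LYP-D3(BJ)/def2-SVP in the gas phase. Going from electronic energy to free energy (harmonic, 1 atm) at B3LYP-D3(BJ)/def2-SVP in the gas phase moves the barrier, counted from the reactant at its lowest located minimum, by 0.2 kcal/mol, which counts as about the same. Switching the treatment of the low modes gives a barrier of 7.2 kcal/mol in free energy (low modes after Grimme, 1 atm) above the reactant at its lowest located minimum at ωB97M-V/def2-TZVP//B3LYP-D3(BJ)/def2-SVP in the gas phase. Going from electronic energy to free energy (low modes after Grimme, 1 atm) at B3LYP-D3(BJ)/def2-SVP in the gas phase moves the barrier, counted from the reactant at its lowest located minimum, by 0.1 kcal/mol, which counts as about the same.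

A standard state names the reference to which a free energy is tied, and for a dissolved species that reference is a fixed concentration. On that reference, the harmonic treatment gives a barrier of 7.5 kcal/mol in free energy (harmonic, 1 M) above the reactant at its lowest located minimum at ωB97M-V/def2-TZVP//B3LYP-D3(BJ)/def2-SVP in the gas phase. The low-mode treatment gives a barrier of 7.2 kcal/mol in free energy (low modes after Grimme, 1 M) above the reactant at its lowest located minimum at ωB97M-V/def2-TZVP//B3LYP-D3(BJ)/def2-SVP in the gas phase.

On to the levels. The structures stay put and the energy method changes. Keeping the structures of the saddle point and of the minima on both sides as B3LYP-D3(BJ)/def2-SVP gave them, the barrier in electronic energy above the reactant at its lowest located minimum in the gas phase is 9.2 kcal/mol at B3LYP-D3(BJ)/def2-SVP, 7.8 kcal/mol at B3LYP/6-31G(d), 10.0 kcal/mol at M06-2X/def2-TZVP, 8.2 kcal/mol at ωB97X-D/def2-TZVP and 7.3 kcal/mol at ωB97M-V/def2-TZVP. Set against the level that made the geometries, in electronic energy in the gas phase, the change from B3LYP-D3(BJ)/def2-SVP to B3LYP/6-31G(d)//B3LYP-D3(BJ)/def2-SVP lowers the barrier, counted from the reactant at its lowest located minimum, by 1.4 kcal/mol. Likewise, in electronic energy in the gas phase, the change from B3LYP-D3(BJ)/def2-SVP to M06-2X/def2-TZVP//B3LYP-D3(BJ)/def2-SVP moves the barrier, counted from the reactant at its lowest located minimum, by 0.8 kcal/mol, which counts as about the same. In the same comparison, in electronic energy in the gas phase, the change from B3LYP-D3(BJ)/def2-SVP to ωB97X-D/def2-TZVP//B3LYP-D3(BJ)/def2-SVP moves the barrier, counted from the reactant at its lowest located minimum, by 1.0 kcal/mol, which counts as about the same.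

Last, where the step leads. The step ends with a reaction energy of -3.4 kcal/mol in electronic energy between the minima at the two ends of the path at B3LYP-D3(BJ)/def2-SVP in the gas phase. The same path carries a reaction energy of -9.8 kcal/mol in electronic energy between the minima at the two ends of the path at ωB97M-V/def2-TZVP//B3LYP-D3(BJ)/def2-SVP in the gas phase.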